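Here is the structure on the board: `n1c2c(ccc1)CCC[C@@H]2N(Cc1nc2ccccc2n1[CH2:4][C@@H:8]1[CH2:5][N:1]([CH2:6][CH2:3][CH2:7]1)[CH3:2])C`. We start at the tetrahydroquinoline end, whose saturated ring carries a tertiary amine. That amine bears a methyl group and a methylene leading to the benzimidazole. A ring nitrogen of the benzimidazole holds C4, and C4 is bonded to C8, where we reach the moving part: the ring C6-C3-C7-C8-C5-N1, with N1 bonded back to C6 and carrying the methyl C2. No bond forms or breaks: this is a piperidine ring passing out of its chair. The chair is the one in which C4 on C8 is equatorial and C2 on N1 is axial. Both energies and geometries were computed with OrbMol v2, which is a neural network potential. The two minima are a chair and a twist-boat.

The forecaster began from the familiar cost of taking a saturated ring amine out of its chair. The methyl C2 on N1 looked like a strained starting point, pressed against the axial hydrogens across the ring, and the forecaster reasoned that twisting would move it away and release part of that strain, pulling down both the barrier and the end energy against a plain ring. The softer torsions and supposedly longer carbon–nitrogen bonds around the nitrogen seemed to trim the barrier a little further, but the forecaster was mistaken about the lengths: these bonds are shorter than the ring's carbon–carbon bonds. C4 on C8, which carries the benzimidazole arm, was judged to stay roughly pseudo-equatorial in the twist-boat and to add little penalty. The arm was thought able to swing and keep its contact with the ring, at a small cost if some of that contact had to be readjusted. The tetrahydroquinoline part was dismissed as a remote spectator. The forecast settled on a barrier just under the plain ring value and a twist-boat lying well short of the usual height above the start.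

Now we turn to the calculated path. Numbers mean gas-phase electronic energy, counted from the first minimum, except where stated. We find a barrier of 10.3 kcal/mol in electronic energy. The path was followed from one initial conformer. The guess for the barrier in electronic energy, 9.3 kcal/mol, proved 1.0 kcal/mol too low. Next we look at where the path ends. The step ends 5.8 kcal/mol above its start in electronic energy. The forecast of 3.6 kcal/mol for end minus start in electronic energy turned out 2.2 kcal/mol too low. From the end of the path we write down a return barrier of 4.5 kcal/mol in electronic energy. What happens when we turn to free energy? We get a free energy barrier of 10.7 kcal/mol at 298 K (low modes after Grimme), and the free energy of the step at 298 K comes to 5.8 kcal/mol. How does N1 change its shape along the path? At the transition state the angle sum at N1 comes to 335°; it is about 335° in the chair and about 340° in the twist-boat. How does the whole ring respond? The total pucker of the ring is 0.55 Å in the chair, 0.53 Å at the saddle point and 0.74 Å in the twist-boat. The potential was fitted to ωB97M-V/def2-TZVPD. A chair with an axial group need not be the lower of the ring's two chairs. Other ways out of this chair, and the other chair, were not computed.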